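`[cH:4]1[cH:5][n:8][n:2][cH:11][n:3]1.[CH2:6]=[CH2:10]>>[CH:4]1=[N:3][C@@H:11]2[N:2]=[N:8][C@H:5]1[CH2:6][CH2:10]2`

`[cH:4]1[cH:5][n:8][n:2][cH:11][n:3]1.CC(=O)N[CH:10]=[CH2:6]>>CC(=O)N[C@H:10]1[C@@H:11]2[N:2]=[N:8][C@@H:5]([CH:4]=[N:3]2)[CH2:6]1`

The two reactions shown share their class: either one, taken from left to right as drawn, is a Diels-Alder reaction of an azine with an alkene or allene.

One substituent on C10 separates the two structures: a hydrogen atom in the hydrogen member, an acetamido group in the acetamido member. The left-hand side of each reaction holds two separate molecules: an alkene with its C6-C10 double bond, and a six-membered ring running through C4, C5, N8, N2, C11 and N3. The right-hand side holds one bicyclic molecule, in which C5 and C11 are the bridgeheads, linked by three two-atom bridges: C4 and N3, N8 and N2, C6 and C10. For both members, the right-hand side has two bonds that the left-hand side lacks: C5-C6 and C11-C10. No pair of atoms bonded on the left-hand side is parted on the right-hand side. C6-C10, C5-N8, N2-C11, C4-C5 and C11-N3 drop to single bonds, while N8-N2 and C4-N3 rise to double bonds. The acetamido group stands directly on C10, an atom whose bonds change. On the left-hand side, C10 is the substituted end of the double bond, and C6 carries no such group. On the right-hand side, C10 is the bridge carbon joined to C11 through a new bond. The group's nitrogen atom is bonded to C10, and its carbonyl carbon and methyl group stand beyond that nitrogen.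

Structures are not part of the comparison: reactants and products are those optimised at B3LYP-D3(BJ)/def2-SVP for both levels; either member's reaction energy is a difference between the separate, relaxed molecules of the two sides: right-hand side less left-hand side; only the level changes; the reaction energies stay electronic and in the gas phase; two reaction energies within 1.0 kcal/mol of each other are too close to call; otherwise the more negative one is named as the lower.

The reaction energies at B3LYP-D3(BJ)/def2-SVP are -18.0 kcal/mol (the hydrogen member) and -11.7 kcal/mol (the acetamido member); the hydrogen member's reaction energy is the lower of the two, by 6.3 kcal/mol.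

At ωB97M-V/def2-TZVP the hydrogen member shows a reaction energy of -21.1 kcal/mol, the acetamido member one of -16.1 kcal/mol; the hydrogen member's reaction energy is the lower of the two, by 5.0 kcal/mol.

The difference, the acetamido member's reaction energy less the hydrogen member's, is what a formal exchange would cost or give: the acetamido member's reaction forwards together with the hydrogen member's backwards.

The hydrogen member's reaction energy shifts by -3.1 kcal/mol between B3LYP-D3(BJ)/def2-SVP and ωB97M-V/def2-TZVP; the acetamido member's shifts by -4.4 kcal/mol; the difference reads +6.3 kcal/mol at B3LYP-D3(BJ)/def2-SVP and +5.0 kcal/mol at ωB97M-V/def2-TZVP and so changes by 1.3 kcal/mol.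

From 277 reactions of this class 319 pairs were formed and counted: a pair's difference changes by a median of 0.6 kcal/mol, against 3.7 kcal/mol for a reaction energy alone, both as sizes; in eight pairs out of ten the change is 1.2 kcal/mol or less; a lower member can be named at B3LYP-D3(BJ)/def2-SVP in 233 pairs: at ωB97M-V/def2-TZVP the same member is lower in 198, the other in 1, and the call is too close in 34; the pairs counted for the class include this pair.

For one more pair from the class, take the difference at ωB97M-V/def2-TZVP to be its value at B3LYP-D3(BJ)/def2-SVP: within 1.2 kcal/mol of that value eight times out of ten; the ranking is kept in 198 of 233 ranked pairs; one reaction energy alone shifts by 3.7 kcal/mol in the median, at least double the 0.6 kcal/mol of a difference; the accuracy of either level is not what these counts test.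

In this pair the difference changes by 1.3 kcal/mol, outside the rule's 1.2 kcal/mol; the ranking is the same both times: the hydrogen member lies lower at B3LYP-D3(BJ)/def2-SVP and at ωB97M-V/def2-TZVP.

How often such an estimate holds was counted on some computed cases of the class; for further cases it may hold less often.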